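Take the drawing first: `C[C:1]#[N+:8][CH2-:3].C[C:9](C)=[CH:4]OC(F)(F)F>>C[C:1]1=[N:8][CH2:3][C@@H:4](OC(F)(F)F)[C:9]1(C)C`. C1 carries a methyl group and is triple-bonded to N8, which bears the formal positive charge. N8 is joined to C3, a methylene end with the formal negative charge. On the alkene, C9 carries two methyl groups, while C4 carries one hydrogen and the trifluoromethoxy group.

The step drawn here, read from left to right, is a 1,3-dipolar cycloaddition of a nitrile ylide to an alkene.

C1-C9 and C3-C4 are the new bonds, C1-N8 drops to a double bond, and C9-C4 drops to a single bond. The product, `CC1=NC[C@@H](OC(F)(F)F)C1(C)C`, is a five-membered ring.

How high is the climb from the complex of the two partners to the saddle point? What becomes of that figure when the kind of energy changes, and when the level or the medium changes?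

Unless something else is named, an energy here is an electronic energy at ωB97M-V/def2-TZVP on geometries from B3LYP-D3(BJ)/def2-SVP in the gas phase and a barrier is counted from the complex of the two partners. On that footing the step has a barrier of 12.8 kcal/mol in electronic energy above the complex of the two partners at ωB97M-V/def2-TZVP//B3LYP-D3(BJ)/def2-SVP in the gas phase. With zero-point energy included, the step has a barrier of 13.0 kcal/mol in electronic energy with zero-point energy above the complex of the two partners at ωB97M-V/def2-TZVP//B3LYP-D3(BJ)/def2-SVP in the gas phase. The next kind along gives a barrier of 11.9 kcal/mol in enthalpy above the complex of the two partners at ωB97M-V/def2-TZVP//B3LYP-D3(BJ)/def2-SVP in the gas phase. The climb then comes out as a barrier of 16.8 kcal/mol in free energy (harmonic, 1 atm) above the complex of the two partners at ωB97M-V/def2-TZVP//B3LYP-D3(BJ)/def2-SVP in the gas phase. Changing the treatment of the low modes gives a barrier of 15.1 kcal/mol in free energy (low modes after Grimme, 1 atm) above the complex of the two partners at ωB97M-V/def2-TZVP//B3LYP-D3(BJ)/def2-SVP in the gas phase.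

The standard state of a free energy for dissolved species is the fixed reference concentration at which each of them is counted. Moving to that reference gives a barrier of 16.8 kcal/mol in free energy (harmonic, 1 M) above the complex of the two partners at ωB97M-V/def2-TZVP//B3LYP-D3(BJ)/def2-SVP in the gas phase. With the low-mode treatment it gives a barrier of 15.1 kcal/mol in free energy (low modes after Grimme, 1 M) above the complex of the two partners at ωB97M-V/def2-TZVP//B3LYP-D3(BJ)/def2-SVP in the gas phase.

On the level that optimised the structures, going from electronic energy to free energy (harmonic, 1 atm) at B3LYP-D3(BJ)/def2-SVP in the gas phase raises the barrier, counted from the complex of the two partners, by 4.0 kcal/mol. With the low-mode treatment in place, going from electronic energy to free energy (low modes after Grimme, 1 atm) at B3LYP-D3(BJ)/def2-SVP in the gas phase raises the barrier, counted from the complex of the two partners, by 2.3 kcal/mol.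

Now the structures stay put and the level of theory is swapped. One set of structures, the saddle point and the minima on both sides as optimised at B3LYP-D3(BJ)/def2-SVP, gives a barrier in electronic energy above the complex of the two partners in the gas phase of 11.4 kcal/mol at B3LYP-D3(BJ)/def2-SVP, 10.7 kcal/mol at B3LYP-D3(BJ)/6-31G(d), 11.0 kcal/mol at M06-2X/6-31G(d), 11.0 kcal/mol at PBE0-D3(BJ)/def2-TZVP and 12.8 kcal/mol at ωB97M-V/def2-TZVP. Set against the level of the geometries, from B3LYP-D3(BJ)/def2-SVP to B3LYP-D3(BJ)/6-31G(d)//B3LYP-D3(BJ)/def2-SVP the barrier, counted from the complex of the two partners, moves by 0.7 kcal/mol: the two values count as about the same; both barriers are in electronic energy in the gas phase. Next in that comparison, from B3LYP-D3(BJ)/def2-SVP to M06-2X/6-31G(d)//B3LYP-D3(BJ)/def2-SVP the barrier, counted from the complex of the two partners, moves by 0.4 kcal/mol: the two values count as about the same; both barriers are in electronic energy in the gas phase. Then, from B3LYP-D3(BJ)/def2-SVP to PBE0-D3(BJ)/def2-TZVP//B3LYP-D3(BJ)/def2-SVP the barrier, counted from the complex of the two partners, moves by 0.4 kcal/mol: the two values count as about the same; both barriers are in electronic energy in the gas phase.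

Last comes the medium, with four continuum treatments to go through. First, at B3LYP-D3(BJ)/def2-SVP, in electronic energy, a conductor-like polarizable continuum model of acetonitrile in place of the gas phase moves the barrier, counted from the complex of the two partners, by 0.3 kcal/mol: the two values count as about the same. Second, at B3LYP-D3(BJ)/def2-SVP, in electronic energy, the SMD (solvation model based on density) continuum model of acetonitrile in place of the gas phase moves the barrier, counted from the complex of the two partners, by 0.4 kcal/mol: the two values count as about the same. Third, at B3LYP-D3(BJ)/def2-SVP, in electronic energy, a conductor-like polarizable continuum model of toluene in place of the gas phase moves the barrier, counted from the complex of the two partners, by 0.2 kcal/mol: the two values count as about the same. Fourth, at B3LYP-D3(BJ)/def2-SVP, in electronic energy, the SMD (solvation model based on density) continuum model of toluene in place of the gas phase moves the barrier, counted from the complex of the two partners, by 0.0 kcal/mol: the two values count as about the same.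

The step ends with a -64.4 kcal/mol reaction energy in electronic energy between the minima at the two ends of the path at B3LYP-D3(BJ)/def2-SVP in the gas phase. The path closes on a -73.4 kcal/mol reaction energy in electronic energy between the minima at the two ends of the path at ωB97M-V/def2-TZVP//B3LYP-D3(BJ)/def2-SVP in the gas phase.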